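Student: Which bonds have to be made and which broken in `C[C:3]1=[C:7]([N+](=O)[O-])[CH2:2][S:9](=O)(=O)[CH2:8]1>>C[C:3]([C:7]([N+](=O)[O-])=[CH2:2])=[CH2:8].O=[S:9]=O`?

Tutor: C2-S9 and C8-S9 are the bonds that break. The step drawn here, read from left to right, is a cheletropic loss of sulfur dioxide from a 3-sulfolene to a diene. Take the left side atom by atom. The reactant `C[C:3]1=[C:7]([N+](=O)[O-])[CH2:2][S:9](=O)(=O)[CH2:8]1` is a five-membered ring of S9, C2, C7, C3 and C8, with a double bond between C3 and C7. S9 is the one heteroatom in the ring, and it carries two oxygens, each by a double bond. Its ring partners are C2 and C8, and each of these two carbons is a methylene group. C7 bears the nitro group, and C3 bears a methyl group.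

The right side holds two separate molecules. One is sulfur dioxide, `O=[S:9]=O`, in which S9 is bonded to its two oxygens alone. The other is the diene `[CH2:8]=[C:3](C)[C:7](=[CH2:2])[N+](=O)[O-]`, an open chain of carbons in the order C2, C7, C3, C8. C2 and C8 are the two methylene ends of that chain, and C7 and C3 are its inner carbons. C2-C7 rises to a double bond, C3-C8 rises to a double bond, and C7-C3 drops to a single bond.

The energies are electronic, in the gas phase; the two levels differ in how the energy is computed, not in the structures: the geometries are those of B3LYP-D3(BJ)/def2-SVP; reaction energies are differences between the separate, relaxed molecules of the two sides. For this step the calculation gives a reaction energy of 9.7 kcal/mol at B3LYP-D3(BJ)/def2-SVP and of 19.0 kcal/mol at ωB97M-V/def2-TZVP; that is a shift of +9.3 kcal/mol. In this class, with 493 steps counted, shifts run from +7.6 kcal/mol to +10.1 kcal/mol in eight cases of ten, with a median of +8.8 kcal/mol; this step is among those counted and lies inside that span. For a further step in this class, its reaction energy at B3LYP-D3(BJ)/def2-SVP plus 8.8 kcal/mol stands for the one at ωB97M-V/def2-TZVP, with a margin of 1.3 kcal/mol, that span's farthest reach from its median; such a margin covers the move from one level to the other and says nothing of the error left at the second. On this step: 9.7 kcal/mol plus 8.8 kcal/mol gives 18.5 kcal/mol; the calculation at ωB97M-V/def2-TZVP has 19.0 kcal/mol; the difference, 0.5 kcal/mol, is inside the margin.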